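Both amides are drawn with silicon on nitrogen: `C[C:6](=[O:4])[N:1](C)[SiH2:7]c1cc(F)cc(F)c1` bears a 3,5-difluorophenyl group on Si7 and `C[C:6](=[O:4])[N:1](C)[SiH2:7]C1CCCC1` a cyclopentyl group. In each, N1 also carries a methyl group and the acetyl carbon C6, and C6 is double-bonded to O4. The step is drawn as `C[C:6](=[O:4])[N:1](C)[SiH2:7]c1cc(F)cc(F)c1>>C/[C:6]([O:4][SiH2:7]c1cc(F)cc(F)c1)=[N:1]\C`, and the cyclopentyl member is drawn alike. Si7-O4 forms and Si7-N1 breaks, while N1-C6 rises to a double bond and C6-O4 drops to a single bond. The one varied group sits on Si7 itself, the atom shared by the bond that forms and the bond that breaks. Everything else in the two molecules is identical.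

The forecaster pictured a briefly five-coordinate silicon bound to N1 and O4 at once. It reasoned that such a silicon would want to be electron-poor and open to extra coordination. The forecaster expected the 3,5-difluorophenyl group to draw density from silicon through the ring and to make the incoming oxygen lone pair welcome. The forecaster expected the cyclopentyl group to donate weakly and to leave silicon less willing to expand its coordination. The forecaster concluded that the 3,5-difluorophenyl member would have the lower barrier, and it guessed a figure for the gap.

Energies are given in electronic energy at ωB97M-V/def2-TZVP//B3LYP-D3(BJ)/def2-SVP in the gas phase and a barrier is counted from the minimum at the reactant end of the path, unless something else is named. The blind forecast that the 3,5-difluorophenyl member would have the lower barrier holds: the barrier in electronic energy above the minimum at the reactant end of the path at ωB97M-V/def2-TZVP//B3LYP-D3(BJ)/def2-SVP in the gas phase for the cyclopentyl member, 13.2 kcal/mol, is higher than that for the 3,5-difluorophenyl member, 11.2 kcal/mol. On the size of the gap, the blind forecast of 3.0 kcal/mol for the gap by which the 3,5-difluorophenyl member would lie below the other, both barriers taken in electronic energy above the minimum at the reactant end of the path at ωB97M-V/def2-TZVP//B3LYP-D3(BJ)/def2-SVP in the gas phase, came out 1.0 kcal/mol too large, which counts as a hit. From one member to the other, the barrier in electronic energy above the minimum at the reactant end of the path at ωB97M-V/def2-TZVP//B3LYP-D3(BJ)/def2-SVP in the gas phase of the 3,5-difluorophenyl member lies 2.0 kcal/mol below that of the cyclopentyl member.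

The transition states come next. At the bond that forms, Si7-O4 at the transition state of the 3,5-difluorophenyl member, 1.90 Å, is shorter than that bond at the transition state of the cyclopentyl member, 1.94 Å. The charges are IAO charges and the bond orders are of Wiberg's kind, in the IAO basis, at B3LYP-D3(BJ)/def2-SVP. Across the rest of the reacting atoms, the two members are about the same in the Si7-N1 distance, the charge on N1 and the charge on O4, all at the transition state. Si7 itself carries a charge of 0.93 e on Si7 at the transition state of the 3,5-difluorophenyl member, beside a charge of 0.91 e on Si7 at the transition state of the cyclopentyl member. The transition state is central in both members. Where the step ends, the reaction energy in electronic energy between the minima at the two ends of the path at ωB97M-V/def2-TZVP//B3LYP-D3(BJ)/def2-SVP in the gas phase for the cyclopentyl member, 4.8 kcal/mol, and that for the 3,5-difluorophenyl member, 4.0 kcal/mol, are about the same.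

The geometry's own level gives a 13.8 kcal/mol barrier in electronic energy above the minimum at the reactant end of the path at B3LYP-D3(BJ)/def2-SVP in the gas phase for the 3,5-difluorophenyl member. Beside it stands a 15.4 kcal/mol barrier in electronic energy above the minimum at the reactant end of the path at B3LYP-D3(BJ)/def2-SVP in the gas phase for the cyclopentyl member.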